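`CC(=O)[N-:9]/[N+:8](C)=[N:1]/C.CC(=O)O[CH:2]=[CH2:7]>>CC(=O)O[C@H:2]1[N:1](C)[N:8](C)[N:9](C(C)=O)[CH2:7]1`

`C/[N:1]=[N+:8](\C)[N-:9]C(=O)C(F)(F)F.CC(=O)O[CH:2]=[CH2:7]>>CC(=O)O[C@@H:2]1[N:1](C)[N:8](C)[N:9](C(=O)C(F)(F)F)[CH2:7]1`

The pair shown is made of two reactions of a single class: from left to right as drawn, a 1,3-dipolar cycloaddition of an azimine to an alkene each time.

The acetyl member has an acetyl group on N9, and the trifluoroacetyl member has a trifluoroacetyl group on N9: three fluorine atoms stand in place of the three hydrogen atoms of the acetyl methyl group. This is the one group changed between the two reactions. The left-hand side of each reaction holds two molecules. One is an open chain of three nitrogen atoms, N1, N8 and N9, with a double bond N1-N8, a positive formal charge on N8 and a negative formal charge on N9; N1 and N8 each bear a methyl group. The other is an alkene with the double bond C2-C7, where C2 bears an acetoxy group and C7 is a methylene end. The right-hand side of each reaction holds one uncharged molecule, built on a saturated ring of five atoms, three of nitrogen and two of carbon. The right-hand side has two bonds that the left-hand side lacks, N1-C2 and N9-C7, and these close the ring. N1-N8 drops to a single bond, and C2-C7 drops to a single bond. The formal charges on N8 and N9 are gone. On the left-hand side the changed group sits on N9, an end atom of the nitrogen chain and an atom whose bonds change, with its carbonyl carbon bonded directly to N9. On the right-hand side it sits on N9 as well, now a ring atom bonded to N8 and C7.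

The reaction energies compared are electronic ones, for the gas phase; a difference of 1.0 kcal/mol or less is too close to call; above that, the lower reaction energy is the more negative or less positive one; either member's reaction energy is a difference between the separate, relaxed molecules of the two sides: right-hand side less left-hand side; at neither level is a structure relaxed again: reactants and products stand as optimised at B3LYP-D3(BJ)/def2-SVP. The reaction energies at B3LYP-D3(BJ)/def2-SVP are -53.5 kcal/mol (the acetyl member) and -48.1 kcal/mol (the trifluoroacetyl member), so that the acetyl member lies 5.4 kcal/mol lower. Taken at B3LYP-D3(BJ)/def2-TZVP, the reaction energy is -43.4 kcal/mol in the acetyl member's case and -37.6 kcal/mol in the trifluoroacetyl member's; the difference comes to 5.8 kcal/mol, and the lower value belongs to the acetyl member. On paper, the trifluoroacetyl member's reaction forwards and the acetyl member's backwards add up to an exchange, whose energy is the trifluoroacetyl member's reaction energy less the acetyl member's. The step from B3LYP-D3(BJ)/def2-SVP to B3LYP-D3(BJ)/def2-TZVP changes the reaction energy of the acetyl member by +10.1 kcal/mol and that of the trifluoroacetyl member by +10.5 kcal/mol; the difference between the two changes by 0.4 kcal/mol, from +5.4 kcal/mol to +5.8 kcal/mol. For 289 pairs from 214 reactions of the class, one reaction energy shifts by 10.1 kcal/mol and a pair's difference by 0.6 kcal/mol (median sizes); in eight pairs out of ten the difference changes by 1.4 kcal/mol at most; ranking is possible at B3LYP-D3(BJ)/def2-SVP for 224 pairs: at B3LYP-D3(BJ)/def2-TZVP the ranking comes out the same in 201, opposite in 1, too close to call in 22; that count includes this pair. Looking ahead to the next pair of this class, the difference at B3LYP-D3(BJ)/def2-SVP is kept as the estimate at B3LYP-D3(BJ)/def2-TZVP, with 1.4 kcal/mol either way covering eight cases out of ten; in 201 of the 224 ranked pairs the lower member stays the same; single reaction energies are shifted at least twice as much, 10.1 kcal/mol against 0.6 kcal/mol in the median; the counts compare one setting with the other and give no verdict on either level. For this pair the rule is off by 0.4 kcal/mol, a miss within the 1.4 kcal/mol that covers eight pairs in ten; the acetyl member stays the lower member, at B3LYP-D3(BJ)/def2-SVP and at B3LYP-D3(BJ)/def2-TZVP.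

How often such an estimate holds was counted on some computed cases of the class; for further cases it may hold less often.

With the geometries unchanged, a better level, ωB97M-V/def2-TZVP, gives reaction energies of -55.5 kcal/mol for the acetyl member and -48.9 kcal/mol for the trifluoroacetyl member.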